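Student: How high is the barrier when `C#[N+][S-]` meets `C#CC`, and what does that one number mean?

Tutor: Start with the drawing. In `[CH:4]#[N+:8][S-:2]` the carbon C4 carries one hydrogen, and N8 stands between C4 and S2, which bears the negative formal charge. In `C[C:3]#[CH:6]` a methyl group sits on C3, while C6 carries one hydrogen. Two bonds form, C4-C6 and S2-C3. The product `Cc1ccns1` is a five-membered ring.

What might one expect from that? The forecaster reasoned that the sulfur-bearing partner was a high-energy molecule with a small frontier orbital gap toward a simple alkyne. It expected the climb to be low. The forecaster thought the driving force should be very large. It reasoned that two pi bonds would be traded for two sigma bonds. The unstable starting molecule would be consumed, and a five-membered heterocycle would be created.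

One saddle point can be quoted as several numbers, all correct, so we first fix the terms. What follows is electronic energy at ωB97M-V/def2-TZVP on geometries from B3LYP-D3(BJ)/def2-SVP in the gas phase wherever nothing else is named, with each barrier counted from the separated molecules. The calculation arrives at a barrier of 11.6 kcal/mol in electronic energy above the separated molecules at ωB97M-V/def2-TZVP//B3LYP-D3(BJ)/def2-SVP in the gas phase. The blind forecast of 11.0 kcal/mol for the barrier in electronic energy above the separated molecules at ωB97M-V/def2-TZVP//B3LYP-D3(BJ)/def2-SVP in the gas phase came out 0.6 kcal/mol too low, which counts as a hit. The step as a whole comes with a -88.4 kcal/mol reaction energy in electronic energy between the separate, relaxed molecules of the two sides at ωB97M-V/def2-TZVP//B3LYP-D3(BJ)/def2-SVP in the gas phase. The blind forecast of -75.0 kcal/mol for the reaction energy in electronic energy between the separate, relaxed molecules of the two sides at ωB97M-V/def2-TZVP//B3LYP-D3(BJ)/def2-SVP in the gas phase came out 13.4 kcal/mol too high.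

Now take the starting point of the count. The two partners also form a complex, and counting from there yields a barrier of 15.5 kcal/mol in electronic energy above the complex of the two partners at ωB97M-V/def2-TZVP//B3LYP-D3(BJ)/def2-SVP in the gas phase. At the level of the geometries, the two starting points compare like this: counted from the complex of the two partners the barrier in electronic energy at B3LYP-D3(BJ)/def2-SVP in the gas phase is 4.8 kcal/mol higher than counted from the separated molecules. The depth of the complex is no sharp number here: in a double-zeta basis close partners borrow each other's basis functions, and that lowers both the complex and the transition state by a few kcal/mol against the separated molecules.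

Next comes the level of theory, with the same geometries throughout. The barrier in electronic energy above the separated molecules in the gas phase, always with the saddle point and the minima on both sides as optimised at B3LYP-D3(BJ)/def2-SVP, comes to 7.0 kcal/mol at B3LYP-D3(BJ)/def2-SVP, 6.2 kcal/mol at B3LYP-D3(BJ)/6-31G(d), 12.4 kcal/mol at M06-2X/def2-TZVP and 11.6 kcal/mol at ωB97M-V/def2-TZVP. Take the smaller basis first: going from B3LYP-D3(BJ)/def2-SVP to B3LYP-D3(BJ)/6-31G(d)//B3LYP-D3(BJ)/def2-SVP, in electronic energy in the gas phase, moves the barrier, counted from the separated molecules, by 0.9 kcal/mol, which counts as about the same. Then consider a different functional: going from B3LYP-D3(BJ)/def2-SVP to M06-2X/def2-TZVP//B3LYP-D3(BJ)/def2-SVP, in electronic energy in the gas phase, raises the barrier, counted from the separated molecules, by 5.4 kcal/mol.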